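`Fc1ccccc1[C:8]#[N+:1][S-:2].COC[C:3]#[CH:9]>>COC[c:3]1[s:2][n:1][c:8](-c2ccccc2F)[cH:9]1`

`Fc1ccccc1[C:8]#[N+:1][S-:2].Cl[C:3]#[CH:9]>>Fc1ccccc1-[c:8]1[n:1][s:2][c:3](Cl)[cH:9]1`

The two reactions drawn here belong to one class: read from left to right, each is a 1,3-dipolar cycloaddition of a nitrile sulfide to an alkyne.

What stays the same in both reactions is the nitrile sulfide, with its chain of C8, N1 and S2: C8 is joined to N1 by a triple bond, N1 carries a positive formal charge, and S2, at the end of the chain, carries a negative one. C8 also bears a phenyl ring, whose fluorine stands on the carbon adjacent to the ring carbon bonded to C8. The terminal alkyne unit is common to both as well: C3 is triple-bonded to C9, and C9 carries one hydrogen.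

In the methoxymethyl member and the chloro member alike, two bonds form, C8-C9 and S2-C3, so the ends of the chain are joined to the two alkyne carbons and a ring closes through S2, N1, C8, C9 and C3. As drawn, no bond breaks: C8-N1 and C9-C3, triple in the reactants, remain as bonds of the ring.

The one group that is changed stands directly on C3, an atom of the new bond S2-C3. In the methoxymethyl member, C3 carries a methylene carbon, which is bonded to an oxygen bearing a methyl group; in the chloro member, C3 carries a chlorine atom.

Each product is a five-membered ring of three carbons, one nitrogen and one sulfur, with the nitrogen-sulfur bond intact. The fluorophenyl ring and the changed group stand on this ring as substituents, and its remaining carbon bears a hydrogen.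

The numbers compared are electronic energies in the gas phase; both members' barriers are counted from the separated molecules; the energies at both levels rest on the geometries optimised at B3LYP-D3(BJ)/def2-SVP; a gap is called only where it is larger than 1.0 kcal/mol.

At M06-2X/def2-TZVP, the methoxymethyl member has a barrier of 10.9 kcal/mol and the chloro member one of 14.7 kcal/mol; the gap is 3.8 kcal/mol, and the lower barrier is the methoxymethyl member's.

At ωB97M-V/def2-TZVP one finds a barrier of 9.1 kcal/mol for the methoxymethyl member and of 12.9 kcal/mol for the chloro member, a gap of 3.8 kcal/mol with the methoxymethyl member as the lower.

Going from M06-2X/def2-TZVP to ωB97M-V/def2-TZVP, the barrier of the methoxymethyl member moves by -1.8 kcal/mol, that of the chloro member by -1.8 kcal/mol; the gap, the chloro member's barrier less the methoxymethyl member's, stays at +3.8 kcal/mol: unchanged to the tenth.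

With 434 pairs of 325 reactions of this class counted, the same change of level moves a barrier by 2.0 kcal/mol in the median and a pair's gap by 0.1 kcal/mol, sizes without sign; eight of ten gaps move by 0.4 kcal/mol or less; of the 162 pairs with a called gap at M06-2X/def2-TZVP the order is the same at ωB97M-V/def2-TZVP for 135, the other way round for none and too close to call for 27; this pair is among those counted.

Turning to a further pair of the class, the estimate of the gap at ωB97M-V/def2-TZVP is the gap at M06-2X/def2-TZVP, to within 0.4 kcal/mol in eight cases of ten; a single barrier is another matter: its median move, 2.0 kcal/mol, is at least twice the gap's, 0.1 kcal/mol; the 0.4 kcal/mol comes from the spread of the gaps' moves and says nothing of the error of either level.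

Worked on this pair: a move of 0.0 kcal/mol, within the allowance of 0.4 kcal/mol; and the order stands: the lower barrier is the methoxymethyl member's at M06-2X/def2-TZVP and at ωB97M-V/def2-TZVP.

How often such an estimate holds was counted on some computed cases of the class; for further cases it may hold less often.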